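`CC(C)(C)/[CH:7]=[CH:4]/[CH2:9][N:2]=[N+:8]=[N-:6]>>CC(C)(C)[C@@H:7]([CH:4]=[CH2:9])[N:6]=[N+:8]=[N-:2]`

`COc1cccc(/[CH:7]=[CH:4]/[CH2:9][N:2]=[N+:8]=[N-:6])c1>>COc1cccc([C@H:7]([CH:4]=[CH2:9])[N:6]=[N+:8]=[N-:2])c1`

Read from left to right, both reactions drawn here are of one class: each is a [3,3]-sigmatropic shift of an allylic azide (Winstein rearrangement).

Common to the tert-butyl member and the 3-methoxyphenyl member is the reacting unit. Each reactant is an allylic azide: a chain of three nitrogen atoms, N2, N8 and N6, is attached through N2 to the methylene carbon C9, and C9 is bonded to C4, which is joined by a carbon-carbon double bond to C7. In both reactions the terminal nitrogen N6 bonds to the alkene carbon C7: N6-C7 forms and N2-C9 breaks in the same step. C4-C7 drops to a single bond, and C9-C4 rises to a double bond. The members differ in one group, and it stands on C7, an atom that gains a bond in the reaction. In the tert-butyl member, C7 carries a quaternary carbon bearing three methyl groups. In the 3-methoxyphenyl member, C7 carries a benzene ring with a methoxy group meta to the point of attachment. Each product is again an allylic azide, now attached through N6, with N2 as the free terminal nitrogen. Its C7 bears a hydrogen, the azide, the varied group and a vinyl group made up of C4 and C9.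

Gaps of 1.0 kcal/mol or less are left uncalled; the two barriers have one kind of zero: the reactant at its lowest located minimum; one set of geometries, from B3LYP-D3(BJ)/def2-SVP, serves both kinds of energy, and the harmonic frequencies come from there too; all barriers here come from one level, B3LYP-D3(BJ)/def2-SVP, in the gas phase; the free energies are for 298.15 K, each molecule taken as an ideal gas at 1 atm.

In electronic energy one finds a barrier of 23.5 kcal/mol for the tert-butyl member and of 25.1 kcal/mol for the 3-methoxyphenyl member; the tert-butyl member's is the lower by 1.6 kcal/mol.

The tert-butyl member's barrier stands at 24.1 kcal/mol and the 3-methoxyphenyl member's at 24.6 kcal/mol in free energy; the gap, 0.5 kcal/mol, is too close to call.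

From electronic energy to free energy the tert-butyl member's barrier moves by +0.6 kcal/mol and the 3-methoxyphenyl member's by -0.5 kcal/mol; the 3-methoxyphenyl member's barrier less the tert-butyl member's makes a gap of +1.6 kcal/mol before the change and of +0.5 kcal/mol after, a move of 1.1 kcal/mol.

Taking the counted pairs of the class together, 106 pairs of 82 reactions, a single barrier moves by a median of 0.1 kcal/mol, the gap of a pair by a median of 0.3 kcal/mol, signs left aside; eight of ten gaps keep within 0.6 kcal/mol; the order that is called in electronic energy, in 92 pairs, stands in free energy in 87, is turned round in none and is too close to call in 5; this pair is one of those counted.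

If a further pair of this class is in question, the gap in electronic energy stands for the gap in free energy, give or take 0.6 kcal/mol in eight cases of ten; the barriers themselves move no further in this class: 0.1 kcal/mol in the median against 0.3 kcal/mol; what is counted is how the change of the kind of energy carries through a pair, not the error of the harmonic treatment.

This pair's gap moves by 1.1 kcal/mol, beyond the 0.6 kcal/mol that eight of ten keep; and the order that is called in electronic energy cannot be called in free energy.

How often such an estimate holds was counted on some computed cases of the class; for further cases it may hold less often.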